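Which bonds have to be made and broken to carry the open chain in `C/[C:9](O)=[N:6]\[C:4](N)=[CH:8]\C>>C[C:9]1(O)[N:6]=[C:4](N)[CH:8]1C` to its ring, and which atoms meet? A class here gathers steps in which the same bonds change; in this step a carbon-carbon bond forms, a carbon-nitrogen single bond becomes a double bond, a carbon-carbon double bond becomes a single bond and a carbon-nitrogen double bond becomes a single bond; its fellow members are steps that start from one molecule, from a public data set, recomputed here. The sorting looks at the changing bonds and at which of them share an atom, at nothing beyond in the molecule; the members hold up to 10 non-hydrogen atoms.

What is the starting molecule? The reactant `C/[CH:8]=[C:4](N)/[N:6]=[C:9](\C)O` is an open chain whose backbone runs through C9, N6, C4 and C8. It holds two double bonds, C9-N6 and C4-C8, joined through the single bond C4-N6. C9 carries a methyl group and a hydroxyl group. C4 carries an amino group. C8 carries a methyl group and one hydrogen. N6 has only C9 and C4 as neighbours.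

Which atoms are joined, and what happens to the bonds between them? C9 and C8, the outer atoms of that stretch, are the pair that meet: C9-C8 forms and closes the ring. C4-C8 drops to a single bond. C9-N6 drops to a single bond. C4-N6 rises to a double bond.

What is new in the product? The product `C[CH:8]1[C:4](N)=[N:6][C:9]1(C)O` is a ring of four atoms. C9, with its methyl and hydroxyl groups, is now a carbon with four single bonds, and the ring's only double bond runs between N6 and C4, the carbon with the amino group.

Geometries from B3LYP-D3(BJ)/def2-SVP; on them electronic energies in the gas phase, barriers from the minimum at the reactant end of the path. This step's barrier reads 31.9 kcal/mol at B3LYP/def2-SVP and 31.5 kcal/mol at B3LYP-D3(BJ)/def2-SVP, a move by -0.4 kcal/mol. Its class, 289 steps computed alike, has a median of -0.3 kcal/mol for that change, with eight of ten from -0.8 kcal/mol to +0.1 kcal/mol: this step lies inside that span. A small median move, -0.3 kcal/mol: the allowance is what to mind; for a next step of this class computed alike, add the class's median to its barrier at B3LYP/def2-SVP and allow 0.5 kcal/mol either way for the barrier at B3LYP-D3(BJ)/def2-SVP: eight of ten or more of the counted steps lay inside. With nothing added this step's barriers at B3LYP/def2-SVP and at B3LYP-D3(BJ)/def2-SVP lie 0.4 kcal/mol apart; with the median added the sum reads 31.6 kcal/mol and misses by 0.1 kcal/mol: within the allowance. This step belongs to the 289 steps counted.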